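Let us begin with the bonds to be made and broken: which are they among the labelled atoms of `Br[C:9]#[N+:3][O-:4].CC(C)C(=O)[CH:7]=[CH2:5]>>CC(C)C(=O)[C@@H:7]1[C:9](Br)=[N:3][O:4][CH2:5]1`? As drawn, from left to right, this step is a 1,3-dipolar cycloaddition of a nitrile oxide to an alkene. You need two new bonds, C9-C7 and O4-C5, and as drawn no bond is lost outright. Two multiple bonds each give up one order: C9-N3 is a triple bond on the left and a double bond on the right, and C7-C5 drops to a single bond.

What are the two molecules? One is the nitrile oxide, a chain that runs from bromine through C9 and N3 to O4, with a formal plus charge on N3 and a formal minus charge on O4. Bromine is the one substituent, and it stands on C9. The other is a ketone: its carbonyl carbon carries an isopropyl group on one side and a vinyl group on the other. In that vinyl group, C7 is the carbon bonded to the carbonyl carbon, and C5 is the methylene end.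

And what is new in the product? A five-membered ring of C7, C9, N3, O4 and C5, with no formal charges left. C9 bears the bromine, C7 bears the isopropyl ketone and is a stereocentre, and C5 is a methylene group on O4.

At the saddle point, the reacting atoms form a ring of five atoms, and the calculation has the ketone's carbonyl group s-cis to the reacting C7-C5 double bond in this transition state.

Gas phase, electronic energies, barriers from the separated molecules; the geometries come from B3LYP-D3(BJ)/def2-SVP. -7.7 kcal/mol: by so much this step's barrier moves from B3LYP/def2-SVP, 11.1 kcal/mol, to B3LYP-D3(BJ)/def2-SVP, 3.4 kcal/mol. That move has a median of -7.7 kcal/mol in its class (1,453 steps computed alike) and runs from -9.1 kcal/mol to -6.3 kcal/mol in eight of ten: this step lies inside that span. The barrier at B3LYP/def2-SVP with the class's median added came within 1.4 kcal/mol of the barrier at B3LYP-D3(BJ)/def2-SVP in eight of ten or more of these steps: allow for as much on a next step of the class. On this step itself 11.1 kcal/mol with the median added gives 3.4 kcal/mol, 0.0 kcal/mol from the 3.4 kcal/mol at B3LYP-D3(BJ)/def2-SVP: within that allowance.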